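In `[NH:2]=[CH2:6].NN(N)[C:9](=O)[NH2:7]>>NN(N)[C:9](=O)[CH2:6][NH:2][NH2:7]` the reacting atoms of one molecule bear hydrogens alone, two on C6 and one on N2, and those of the other sit in a urea, where the carbonyl carbon C9 holds the amino nitrogen N7 and a nitrogen with two amino groups of its own. In this step, as in every member of its class, a carbon-carbon bond forms, a nitrogen-nitrogen bond forms, a carbon-nitrogen bond breaks and a carbon-nitrogen double bond becomes a single bond; the members are steps that start from two molecules, all from a public data set and recomputed here. Membership goes by the changing bonds and by which of them share an atom, not by what else the molecules bear; the largest member has 10 non-hydrogen atoms. One molecule, `[CH2:6]=[NH:2]`, is methanimine, with C6 and N2 as its two non-hydrogen atoms, joined by a double bond. The other, `[NH2:7][C:9](=O)N(N)N`, has six non-hydrogen atoms, and its carbonyl oxygen stands on C9. C9-N7 breaks, which takes the amino nitrogen off the carbonyl carbon. C6-C9 forms and joins the imine carbon to that carbonyl carbon. N2-N7 forms and joins the imine nitrogen to the amino nitrogen. C6-N2 drops to a single bond. At the transition state the atoms C6, C9, N7 and N2 form a ring of four atoms. What is new in the product, `[NH2:7][NH:2][CH2:6][C:9](=O)N(N)N`, is a chain of C9, C6, N2 and N7: C9 bears C6 where it bore N7, C6 is a methylene carbon with C9 and N2 as neighbours, N2 bears one hydrogen and N7, and N7 ends the chain as an amino group with two hydrogens. The two barriers are taken from the separated molecules; one level serves throughout, B3LYP-D3(BJ)/def2-SVP in the gas phase, for geometries and harmonic frequencies too; in this class two molecules meet at the saddle point. At absolute zero the vibrations still hold energy, the zero-point energy; its change up to the saddle point corrects the electronic barrier. This step's barrier is 79.7 kcal/mol in electronic energy and 81.0 kcal/mol with zero-point energy: a correction of +1.3 kcal/mol. 44 steps counted for the class: a median correction of +0.7 kcal/mol, four in five between 0.0 kcal/mol and +1.3 kcal/mol; this step's correction lies at the upper end of that range. An estimate for a further step of the class: its electronic barrier and 0.7 kcal/mol on top, give or take 0.7 kcal/mol; at least four counted steps in five bear that out. For this step the sum is 80.4 kcal/mol, the computed barrier 81.0 kcal/mol: a gap of 0.6 kcal/mol, inside the margin.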